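`Oc1c[cH:3][c:7](-[c:2]2[n:9](-[c:5]3cccc[cH:4]3)nc[cH:11]2)[c:10]([OH:8])c1O`

Start with the rings. A benzene ring carrying hydroxy groups on a row of neighbouring carbons is joined through C7 to C2 of a pyrazole, and the pyrazole nitrogen N9, bonded to C2, holds a phenyl ring through C5. Here is the drawing, with start and end alike:

`Oc1c[cH:3][c:7](-[c:2]2[n:9](-[c:5]3cccc[cH:4]3)nc[cH:11]2)[c:10]([OH:8])c1O`

The moving part is C2-C7, the single bond between the rings. The motion is the passage of two joined aromatic rings through one plane. Around C2-C7, C10 bears a hydroxy group, C3 bears a hydrogen, N9 bears an aryl ring and C11 bears a hydrogen.

Before any calculation, the forecaster saw this as a crowded biaryl, with one substituent beside the bond on the polyphenol ring and a bulky aryl group on the pyrazole neighbour of C2. At the start the rings should sit well twisted, the reasoning went, with the hydroxy group on C10 and the hydrogen on C3 both pressing against the pyrazole flank, and the phenyl on N9 unable to share space with the polyphenol ring, while conjugation tugs back toward flatness. The phenyl and the polyphenol ring were pictured splayed and partly stacked, the hydroxy hydrogen on C10 perhaps leaning toward the neighbouring oxygen or toward the phenyl face. This planar passage looked like the easier way through, with small H3 facing the phenyl and O8 facing H11, a tight but mildly attractive contact eased by the wide exterior angles of the five-membered ring. The main cost, in this thinking, was H3 pushing against C5, and the phenyl could answer by turning almost perpendicular to the pyrazole and splaying outward. Regained conjugation would pay a little back, losing the weak contact between hydroxy group and phenyl would add a small penalty, and the sum pointed to a moderate barrier.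

Now the calculation. Barriers are gas-phase electronic energies above the starting form. Trained on ωB97M-V/def2-TZVPD data, the neural network potential OrbMol v2 supplied geometries and energies; only one starting conformer was followed. The turn passes through a saddle point 4.9 kcal/mol above the start. The two minima lie 0.0 kcal/mol apart, too little to call one the lower. The guess for the barrier, 5.5 kcal/mol, lay 0.6 kcal/mol too high.

On to the geometry: before the turn the angle between the two ring planes is about 50°, at the saddle point 0°, after the turn about 50°. The forecast of 50° for the twist at the start met the computed value. In the flat form N9 lines up with C3, and C11 with C10, and the torsion angle N9-C2-C7-C10 measures 180° at the saddle point. Contacts next: at the saddle point C5···H3 is down to 2.28 Å. Across the molecule, the nearest approach on that side is H11···O8 at 2.20 Å. N9-C5 turns as well on the way. For the hinge itself, C2-C7 is 1.47 Å before the turn, 1.48 Å at the saddle point and 1.47 Å after the turn. Meanwhile, the angle C2-C7-C3 reads 124° at the saddle point, against 121° before the turn and 121° after the turn.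

One last note for the margin. The other way through the plane, with N9 facing C10, was not computed.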